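Here is the problem as it is set. Take the step `C=[C:8](C)[C:2](=O)[NH:3]C(C)=O>>CC(=O)[N:3]=[C:2]=O.C=[CH:8]C`, in which one molecule gives two. How high is the barrier, and where does the saddle point lie between reactant and products? The convention is this: what follows is electronic energy at B3LYP-D3/TZVP in the gas phase wherever nothing else is named, with each barrier counted from the reactant as the data set optimised it on its own. The energies are the RGD1 data set's own, at B3LYP-D3/TZVP; the set assigned the saddle point to this reaction with a trained classifier and reports no path followed from it at a DFT level; bond orders and charges are ours, at B3LYP-D3(BJ)/def2-SVP on the data set's geometries.

Now the solution, and you begin with the structures. In the reactant `C=[C:8](C)[C:2](=O)[NH:3]C(C)=O`, N3 carries H3 and is bonded to the carbonyl carbon C2, which in turn is bonded to the alkene carbon C8. In the products `CC(=O)[N:3]=[C:2]=O` and `C=[CH:8]C`, the former H3 stands on C8. Which bonds change? C8-H3 forms, N3-H3 breaks, C2-C8 breaks, and N3-C2 rises to a double bond. How many atoms take part? Four: H3, N3, C2 and C8, so the reacting atoms form a ring of four atoms at the transition state.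

What would you say about the barrier from the drawing alone? The forecaster reasoned that a ring this small gives weak overlap for the forming bond to hydrogen, and it reasoned that this should make the step costly. The forecaster thought that the acetyl group on N3 should make the nitrogen give up its hydrogen more readily. It reasoned that the nitrogen lone pair should build the new double bond to C2 easily. The forecaster argued that the alkene and the methyl group at C8 should steady the negative character developing there (mistakenly in the case of the methyl, a weak electron donor that does not ordinarily stabilise a carbanion). Against this, the forecaster held that the carbon-carbon bond to be broken should be strong.

The calculation gives a barrier of 78.1 kcal/mol in electronic energy at B3LYP-D3/TZVP in the gas phase (above the reactant as the data set optimised it on its own). On that number, the blind forecast of 65.0 kcal/mol for the barrier in electronic energy at B3LYP-D3/TZVP in the gas phase (above the reactant as the data set optimised it on its own) came out 13.1 kcal/mol too low. For the two sides the calculation gives a reaction energy of 18.6 kcal/mol in electronic energy at B3LYP-D3/TZVP in the gas phase (between the molecules of the two sides, each as the data set optimised it on its own). For the way back it gives a reverse barrier of 59.5 kcal/mol in electronic energy at B3LYP-D3/TZVP in the gas phase (above the separate products, each as the data set optimised it on its own).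

Where does the hydrogen sit at the saddle point? The forecaster expected it between N3 and C8 and closer to nitrogen. The calculated geometry has lengths of 1.27 Å for C8-H3 and 1.51 Å for N3-H3 and 1.73 Å for C2-C8 at the transition state. On the forming bond, the forecast of 1.48 Å for C8-H3 came out 0.21 Å too long. On the breaking bond to nitrogen, the forecast of 1.32 Å for N3-H3 came out 0.19 Å too short.

How far has each bond come? One word on terms: by bond order is meant the Wiberg bond order in the IAO basis, by charge the IAO charge, at B3LYP-D3(BJ)/def2-SVP on the data set's geometries. The hydrogen shows a C8-H3 bond order of 0.47 at the transition state and an N3-H3 bond order of 0.28. The two heavy-atom bonds of the ring show a C2-C8 bond order of 0.62 and an N3-C2 bond order of 1.34. As shares of the change, C8-H3 has made 50% of its change in bond order, N3-H3 has made 69% of its change in bond order, and C2-C8 has made 35% of its change in bond order. For the two breaking bonds, at the transition state, N3-H3 is further along than C2-C8. And the position of the saddle point? On average, the three forming and breaking bonds have made 51% of their change in bond order on average at the transition state, and the saddle point is central.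

The answer: a barrier of 78.1 kcal/mol in electronic energy at B3LYP-D3/TZVP in the gas phase (above the reactant as the data set optimised it on its own); a central transition state.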